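Notes to self on this one step, read off the drawing before any number. The reaction as drawn: `C[C:9](=[CH2:2])[O:7][CH2:1]/[CH:3]=[CH:6]/c1ccc([N+](=O)[O-])cc1>>C[C:9]([CH2:2][C@@H:6](c1ccc([N+](=O)[O-])cc1)[CH:3]=[CH2:1])=[O:7]`. As drawn, from left to right, this step is a Claisen-type [3,3]-sigmatropic rearrangement of an allyl vinyl or allyl aryl ether, sulfide or amine.

Start with the left side. C9 carries a methyl group and O7, and its double bond runs to C2, a methylene end. O7 links C9 to C1, a second methylene, and C1 is bonded to C3. C3 carries one hydrogen and is double-bonded to C6, and C6 carries a benzene ring with a nitro group opposite the point of attachment.

On the right side the connections are different. C2 now sits between C9 and C6. C9 is a ketone carbon: it keeps its methyl group and has O7 as its carbonyl oxygen. C6 is a stereocentre carrying the ring, C2, C3 and one hydrogen, and C3 and C1 make up a vinyl group on C6.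

Reading across the arrow: C2-C6 forms and O7-C1 breaks. C9-O7 rises to a double bond and C1-C3 rises to a double bond, while C2-C9 drops to a single bond and C3-C6 drops to a single bond. Counting along C1, C3, C6, C2, C9, O7 and back to C1 gives a ring of six atoms, and in the calculation the transition state has these atoms in a boat.

Two things stay open from the drawing: where on the way the transition state lies, and how the changes in C2-C6 and O7-C1 are timed. Both get asked along the path.

Conventions for everything below: the level is B3LYP-D3(BJ)/def2-SVP in the gas phase, the energies are given in electronic energy and a barrier is counted from the minimum at the reactant end of the path, unless something else is named. Also, the bond orders are of Wiberg's kind, in the IAO basis.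

Along the path, keep an eye on C2 and C6, and on O7 and C1: once 24% of the stretch of the path in which the bonds change lies behind, the electronic energy at B3LYP-D3(BJ)/def2-SVP in the gas phase has come to 25.0 kcal/mol above the minimum at the reactant end of the path; C2-C6 measures 2.59 Å (bond order 0.11), O7-C1 measures 1.77 Å (0.64).

Where does the transition state lie? 42% of the stretch of the path in which the bonds change lies before the transition state. How far have C2-C6 and O7-C1 changed there? At the transition state the two forming and breaking bonds stand, on average, at 45% of their change in bond order; under 40% counts as early and over 60% as late, so it is central; the per cent of the stretch measures something else, the place on the way. The saddle point comes out as a 28.7 kcal/mol barrier at B3LYP-D3(BJ)/def2-SVP in the gas phase, in electronic energy, above the minimum at the reactant end of the path. Beside it stands a 35.2 kcal/mol barrier at ωB97M-V/def2-TZVP//B3LYP-D3(BJ)/def2-SVP in the gas phase, in electronic energy, above the minimum at the reactant end of the path. The path runs in one stage.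

Do C2-C6 and O7-C1 change together, or one after the other? Along the path C2-C6 lags behind O7-C1. Bond by bond, O7-C1 reaches half of its change at 34% of the stretch of the path in which the bonds change, and C2-C6 reaches half of its change at 60% of that stretch.

The same two bonds again, C2-C6 and O7-C1: once 73% of the stretch of the path in which the bonds change lies behind, the electronic energy at B3LYP-D3(BJ)/def2-SVP in the gas phase has come to 19.4 kcal/mol above the minimum at the reactant end of the path; C2-C6 measures 2.06 Å (bond order 0.65), O7-C1 measures 2.32 Å (0.09).

The path goes on beyond the point at 73% of that stretch: the energy there is still 33.3 kcal/mol above the minimum at the product end of the path. The whole step has a reaction energy of -13.9 kcal/mol at B3LYP-D3(BJ)/def2-SVP in the gas phase, in electronic energy, between the minima at the two ends of the path.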